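`CO[C:3]1=[C:8](c2ccoc2)[C@@H:6]2CC[C@H:2]1[C:7]2=[O:5]`

Two bonds have to break here, C6-C7 and C2-C7, and both end at the same carbon, C7. The reaction as drawn is `CO[C:3]1=[C:8](c2ccoc2)[C@@H:6]2CC[C@H:2]1[C:7]2=[O:5]>>CO[C:3]1=[CH:2]CC[CH:6]=[C:8]1c1ccoc1.[C-:7]#[O+:5]`. In the reactant, C7 carries the carbonyl oxygen O5 and bridges C2 and C6 of a six-membered carbocycle. That ring bears a methoxy group on C3 and a furan ring on C8, and C3 and C8 are joined by a double bond. As drawn, from left to right, this step is a cheletropic loss of carbon monoxide from a cyclic ketone to a diene. Both breaking bonds end at C7, so C7 and O5 leave as one molecule. Within the six-membered ring, C6-C8 rises to a double bond, C3-C2 rises to a double bond, and C8-C3 drops to a single bond; outside it, C7-O5 rises to a triple bond. The methoxy group and the furan ring stay on C3 and C8.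

How high is the saddle point above the bicyclic ketone? What reaction energy separates the ketone from the diene and carbon monoxide? And how far do these numbers differ from one level to another? The saddle point and the minima on both sides were optimised at B3LYP-D3(BJ)/def2-SVP, and each further level named below is a single point on those structures. Unless the sentence names something else, read every energy as electronic energy at B3LYP-D3(BJ)/def2-SVP in the gas phase and every barrier as measured from the reactant at its lowest located minimum. The geometry's own level yields a 35.0 kcal/mol barrier above the reactant at its lowest located minimum, in electronic energy at B3LYP-D3(BJ)/def2-SVP in the gas phase. For the whole step, the calculation finds an 11.4 kcal/mol reaction energy between the separate, relaxed molecules of the two sides, in electronic energy at B3LYP-D3(BJ)/def2-SVP in the gas phase.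

The next single point yields a 35.8 kcal/mol barrier above the reactant at its lowest located minimum, in electronic energy at B3LYP/def2-SVP//B3LYP-D3(BJ)/def2-SVP in the gas phase. Between the two sides it places a 7.4 kcal/mol reaction energy between the separate, relaxed molecules of the two sides, in electronic energy at B3LYP/def2-SVP//B3LYP-D3(BJ)/def2-SVP in the gas phase. How does that barrier stand against the first value? In electronic energy in the gas phase, the change from B3LYP-D3(BJ)/def2-SVP to B3LYP/def2-SVP//B3LYP-D3(BJ)/def2-SVP moves the barrier, counted from the reactant at its lowest located minimum, by 0.8 kcal/mol: the two values count as about the same.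

With another functional, the step has a 41.9 kcal/mol barrier above the reactant at its lowest located minimum, in electronic energy at PBE0-D3(BJ)/def2-SVP//B3LYP-D3(BJ)/def2-SVP in the gas phase. The two sides are separated by a 22.2 kcal/mol reaction energy between the separate, relaxed molecules of the two sides, in electronic energy at PBE0-D3(BJ)/def2-SVP//B3LYP-D3(BJ)/def2-SVP in the gas phase. What is the shift in the barrier this time? In electronic energy in the gas phase, the change from B3LYP-D3(BJ)/def2-SVP to PBE0-D3(BJ)/def2-SVP//B3LYP-D3(BJ)/def2-SVP raises the barrier, counted from the reactant at its lowest located minimum, by 6.9 kcal/mol.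

With another basis set, the last single point yields a 31.9 kcal/mol barrier above the reactant at its lowest located minimum, in electronic energy at B3LYP-D3(BJ)/def2-TZVP//B3LYP-D3(BJ)/def2-SVP in the gas phase. For the two sides, it gives a 5.7 kcal/mol reaction energy between the separate, relaxed molecules of the two sides, in electronic energy at B3LYP-D3(BJ)/def2-TZVP//B3LYP-D3(BJ)/def2-SVP in the gas phase. And the shift in the barrier? In electronic energy in the gas phase, the change from B3LYP-D3(BJ)/def2-SVP to B3LYP-D3(BJ)/def2-TZVP//B3LYP-D3(BJ)/def2-SVP lowers the barrier, counted from the reactant at its lowest located minimum, by 3.1 kcal/mol.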